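`CC(C)(C)/[CH:3]=[CH:1]\[CH2:9][N:8]=[N+:2]=[N-:6]>>CC(C)(C)[C@H:3]([CH:1]=[CH2:9])[N:6]=[N+:2]=[N-:8]`

`Clc1ccccc1/[CH:3]=[CH:1]\[CH2:9][N:8]=[N+:2]=[N-:6]>>Clc1ccccc1[C@@H:3]([N:6]=[N+:2]=[N-:8])[CH:1]=[CH2:9]`

Each of the two reactions drawn here, read from left to right, is a [3,3]-sigmatropic shift of an allylic azide (Winstein rearrangement).

The single change between the two structures is the group on C3: a tert-butyl group in the tert-butyl member, a 2-chlorophenyl group in the 2-chlorophenyl member. That group is bonded directly to a reacting atom, C3 being the carbon at which a new bond forms. In the 2-chlorophenyl member, a benzene ring is joined to C3 and carries chlorine on the ring carbon adjacent to that point of attachment. The rest of each reactant is the same: C3 and C1 share a cis double bond, C1 is joined to the methylene carbon C9, and C9 carries the azide through N8, with the chain running on through the central N2 to the terminal N6. In both members, N6-C3 forms and N8-C9 breaks. C1-C3 drops to a single bond, and C9-C1 rises to a double bond. Each product is an azide in which C3 bears the varied group, one hydrogen, N6 and a vinyl group made of C1 and the terminal methylene carbon C9. N8 is now the free end of the azide.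

The geometries come from B3LYP-D3(BJ)/def2-SVP for both levels; gaps of 1.0 kcal/mol or less are left uncalled; all barriers here are electronic energies in the gas phase; both members' barriers are counted from the reactant at its lowest located minimum. For the tert-butyl member the barrier at M06-2X/def2-TZVP is 27.0 kcal/mol, for the 2-chlorophenyl member it is 30.9 kcal/mol; the tert-butyl member's is the lower by 3.9 kcal/mol. At ωB97M-V/def2-TZVP the calculation gives 26.4 kcal/mol for the tert-butyl member and 29.8 kcal/mol for the 2-chlorophenyl member: the two lie 3.4 kcal/mol apart, and the tert-butyl member has the lower barrier. Between M06-2X/def2-TZVP and ωB97M-V/def2-TZVP the two barriers move by -0.6 kcal/mol (the tert-butyl member) and -1.1 kcal/mol (the 2-chlorophenyl member): the gap (the 2-chlorophenyl member's barrier less the tert-butyl member's) goes from +3.9 kcal/mol to +3.4 kcal/mol and so moves by 0.5 kcal/mol. With 106 pairs of 82 reactions of this class counted, a barrier's move has a median size of 0.9 kcal/mol, a gap's move one of 0.3 kcal/mol, and eight of ten gaps move by no more than 0.4 kcal/mol; of the 88 pairs whose gap is called at M06-2X/def2-TZVP, the order is kept at ωB97M-V/def2-TZVP by 88, turned round by none and too close to call for none; this pair is among those counted. Where a further pair of the class comes in, the estimate of the gap at ωB97M-V/def2-TZVP is the gap at M06-2X/def2-TZVP, to within 0.4 kcal/mol in eight cases of ten; a barrier by itself moves by 0.9 kcal/mol in the median, at least twice as far as a gap (0.3 kcal/mol); how true either level is lies outside these numbers. With 0.5 kcal/mol, the move of this pair's gap lies beyond the 0.4 kcal/mol that eight of ten keep; the pair's order holds: the tert-butyl member has the lower barrier at M06-2X/def2-TZVP and at ωB97M-V/def2-TZVP.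

How often such an estimate holds was counted on some computed cases of the class; for further cases it may hold less often.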